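The forecaster saw only the drawn structures, the list of bonds that change, and what was asked. It saw no energy, no length and no bond order. The reactant is `C=CN(C)C(=C)O`, and the labelled reaction reads `C=[CH:4][N:1](C)[C:9](=C)[OH:8]>>C=[C:9]=[N:1]C.C=[CH:4][OH:8]`. N1 carries a methyl group, the vinyl carbon C4, and C9, which bears the hydroxyl oxygen O8. The products are `C=[C:9]=[N:1]C` and `C=[CH:4][OH:8]`. C4-O8 forms, N1-C4 breaks and C9-O8 breaks, while N1-C9 rises to a double bond. The reacting atoms N1, C4, O8 and C9 form a ring of four atoms at the transition state.

How high would the barrier be? The forecaster reasoned that a vinyl carbon moving from nitrogen to oxygen across four centres would get no special stabilisation at the transition state. It reasoned that two strong single bonds should be partly broken at once, with the migrating carbon expected to be only weakly bound to either end. The forecaster concluded that the barrier should lie well above usual pericyclic values.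

Where on the path would the transition state lie? The forecaster thought that trading a conjugated system for a cumulene and a separate enol should cost energy. The forecaster inferred that the transition state should therefore look like the products. It expected the bond from C9 to O8 to be substantially stretched, and it expected the new bond from C4 to O8 to be advanced but still long.

Now to the calculation, beginning with the geometry of the saddle point. The departing oxygen starts from C9-O8 at 1.36 Å at the reactant end of the path. The optimised saddle point has C9-O8 at 2.12 Å at the transition state. On this distance, the forecast of 1.75 Å for C9-O8 came out 0.37 Å too short.

The bond to the vinyl carbon comes next. The same structure shows C4-O8 at 1.74 Å, and the product end of the path has C4-O8 at 1.35 Å at the product end of the path. The blind forecast of 1.95 Å for C4-O8 at the transition state came out 0.21 Å too long.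

What of the bond from nitrogen to the vinyl carbon? The path begins with N1-C4 at 1.40 Å at the reactant end of the path, and the saddle point has N1-C4 at 1.52 Å at the transition state.

How high is the climb? For the energies, the level is ωB97M-V/def2-TZVP//B3LYP-D3(BJ)/def2-SVP in the gas phase and the energies are given in electronic energy, unless something else is named; a barrier is counted from the minimum at the reactant end of the path. Between the two ends of the path lies a 21.8 kcal/mol reaction energy in electronic energy between the minima at the two ends of the path at ωB97M-V/def2-TZVP//B3LYP-D3(BJ)/def2-SVP in the gas phase. Two further levels give a barrier in electronic energy above the minimum at the reactant end of the path at B3LYP-D3(BJ)/def2-SVP in the gas phase that comes to 92.8 kcal/mol and a barrier in electronic energy above the minimum at the reactant end of the path at M06-2X/def2-TZVP//B3LYP-D3(BJ)/def2-SVP in the gas phase that comes to 94.0 kcal/mol. The reference level yields a barrier in electronic energy above the minimum at the reactant end of the path at ωB97M-V/def2-TZVP//B3LYP-D3(BJ)/def2-SVP in the gas phase that comes to 91.1 kcal/mol. As for the height, the blind forecast of 52.0 kcal/mol for the barrier in electronic energy above the minimum at the reactant end of the path at ωB97M-V/def2-TZVP//B3LYP-D3(BJ)/def2-SVP in the gas phase came out 39.1 kcal/mol too low.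

How far have the bonds come at the top? Here by bond order is meant the Wiberg bond order in the IAO basis, by charge the IAO charge, at B3LYP-D3(BJ)/def2-SVP. Bond by bond, C9-O8 has made 82% of its change in bond order at the transition state, C4-O8 has made 46% of its change in bond order, and N1-C4 has made 25% of its change in bond order. The migrating carbon is thus more firmly bound to N1 than the forecaster expected. Over all of them, the three forming and breaking bonds have made 51% of their change in bond order on average. Regarding the place of the saddle point on the path, the blind forecast that the transition state would be late does not hold: the transition state is central.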